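`CO[C:3]1=[C:5](Cl)[CH2:4][N:1]=[N:8][CH2:9]1>>CO[C:3]([C:5](Cl)=[CH2:4])=[CH2:9].[N:1]#[N:8]`

`CO[C:3]1=[C:5](C(F)(F)F)[CH2:4][N:1]=[N:8][CH2:9]1>>CO[C:3]([C:5](C(F)(F)F)=[CH2:4])=[CH2:9].[N:1]#[N:8]`

Each of the two reactions drawn here, read from left to right, is a retro-Diels-Alder loss of dinitrogen from a 3,6-dihydropyridazine to a diene.

The single change between the two structures is the group on C5: a chlorine atom in the chloro member, a trifluoromethyl group in the trifluoromethyl member. Each reactant is a six-membered ring of four carbon atoms and two neighbouring nitrogen atoms. Round the ring, C3 is joined to C5 by a double bond, C5 to the methylene carbon C4, C4 to N1, N1 to N8 by a double bond, N8 to the methylene carbon C9, and C9 back to C3. C3 carries a methoxy group through its oxygen. In both members C4-N1 breaks and C9-N8 breaks, and no bond forms between atoms that were unbonded. C4-C5 rises to a double bond, as does C3-C9, while C5-C3 drops to a single bond. N8-N1 rises to a triple bond. C5 is the end of neither breaking bond, and it is directly bonded to C4, which is the end of one. The products of each member are dinitrogen, made of N1 and N8, and an open-chain diene with the carbon chain C4, C5, C3, C9, in which C4 and C9 are methylene ends.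

One set of geometries, from B3LYP-D3(BJ)/def2-SVP, serves both levels; every barrier below is an electronic energy in the gas phase; two barriers that lie 1.0 kcal/mol or less apart count as too close to call; either member's barrier starts from the reactant at its lowest located minimum. For the chloro member the barrier at M06-2X/def2-TZVP is 12.3 kcal/mol, for the trifluoromethyl member it is 11.1 kcal/mol, a gap of 1.2 kcal/mol with the trifluoromethyl member as the lower. At ωB97M-V/def2-TZVP, the chloro member has a barrier of 13.0 kcal/mol and the trifluoromethyl member one of 12.1 kcal/mol: the two lie 0.9 kcal/mol apart, too close to call. The chloro member's barrier moves by +0.7 kcal/mol from M06-2X/def2-TZVP to ωB97M-V/def2-TZVP, the trifluoromethyl member's by +1.0 kcal/mol; with its sign, as the trifluoromethyl member's barrier less the chloro member's, the gap reads -1.2 kcal/mol and then -0.9 kcal/mol: a move of 0.3 kcal/mol. Among 315 counted pairs that 253 reactions of the class form, a barrier's move has a median size of 1.1 kcal/mol, a gap's move one of 0.2 kcal/mol, and eight of ten gaps move by no more than 0.3 kcal/mol; of the 146 pairs with a called gap at M06-2X/def2-TZVP the order is the same at ωB97M-V/def2-TZVP for 133, the other way round for none and too close to call for 13; this pair is one of those counted. Should a further pair of this class come up, what the gap is at M06-2X/def2-TZVP serves as the estimate at ωB97M-V/def2-TZVP, and eight of ten stay within 0.3 kcal/mol of that; against a gap's 0.2 kcal/mol, a barrier's own median move is 1.1 kcal/mol: twice as much or more; the 0.3 kcal/mol comes from the spread of the gaps' moves and says nothing of the error of either level. For this pair the gap's move is 0.3 kcal/mol: within the 0.3 kcal/mol that covers eight cases of ten; the pair's order, called at M06-2X/def2-TZVP, comes too close to call at ωB97M-V/def2-TZVP.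

How often such an estimate holds was counted on some computed cases of the class; for further cases it may hold less often.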